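In `CC(C)C[C:3]#[N+:2][CH-:5][C:8](C)=[CH2:6]>>CC(C)C[C:3]1=[N:2][CH:5]=[C:8](C)[CH2:6]1`, the nitrile carbon C3 carries an isobutyl group and is triply bonded to N2, which bears the formal positive charge. On the other side of N2 stands C5, a carbanion carbon with one hydrogen and the formal negative charge. C5 is attached to C8, the inner carbon of a vinyl group: C8 holds a methyl group and a double bond to the terminal methylene carbon C6. The reactant is a nitrile ylide with a chain of five atoms, C3, N2, C5, C8 and C6, running from the nitrile carbon to the methylene end. The reaction joins the two ends of this chain: C3-C6 forms. In the same step C3-N2 drops to a double bond, C5-C8 rises to a double bond and C8-C6 drops to a single bond. The product is a neutral five-membered ring containing one nitrogen; the formal charges on N2 and C5 are gone, and C6 is now a ring methylene between C3 and C8.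

This reaction's class has a card (the numbers of one class's reactions, counted together), which rests on 53 reactions of our own computing; each is, as drawn, a 1,5-electrocyclisation of a C-vinyl nitrile ylide; these reactions all start from a nitrile ylide with a prop-1-en-2-yl group on the carbanion carbon and a carbon group on the nitrile carbon, a C-vinyl nitrile ylide with methyl on the nitrile carbon and a group on the inner carbon of the vinyl group or a C-vinyl nitrile ylide with a para-substituted phenyl ring on the nitrile carbon. The level is ωB97M-V/def2-TZVP//B3LYP-D3(BJ)/def2-SVP in the gas phase, the energies are electronic, and a barrier counts from the minimum at the reactant end of the path. Half of the card's barriers lie under 9.9 kcal/mol, half over it; the middle eight tenths reach from 9.1 kcal/mol to 10.8 kcal/mol. As an estimate for a member left out, the median of the others has a mean absolute error of 0.6 kcal/mol; for 100% of the members it lies within two kcal/mol. The card's estimate for this reaction, made without it, comes to 9.9 kcal/mol. This reaction's barrier from the calculation itself is 10.0 kcal/mol. Held against the range that eight in ten of the card's barriers fill, this barrier lies inside it. The estimate is 0.1 kcal/mol too low; this miss is smaller than the card's mean error, 0.6 kcal/mol. At the saddle point, eight of ten of the card's reactions show C3-C6 at 2.43 Å to 2.46 Å; estimate 2.45 Å, calculation 2.44 Å.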